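The groups at the reacting atoms can be read from the drawing: `O=[C:7]=[CH:3]F.C1CO[CH:6]=[CH:8]C1>>O=[C:7]1[C@H:3](F)[C@@H:6]2OCCC[C@H:8]12`.

The step drawn here, read from left to right, is a [2+2] cycloaddition of a ketene with an alkene to a cyclobutanone.

What sits at the reacting atoms of the ketene, `O=[C:7]=[CH:3]F`? C7 is its central carbon, doubly bonded to the oxygen and to C3. C3 carries one fluorine and one hydrogen.

What is the other reactant, `[CH:8]1=[CH:6]OCCC1`? This molecule is a six-membered ring of five carbons and one oxygen, with one carbon-carbon double bond. That double bond is C8-C6. C6 carries one hydrogen and is bonded to the ring oxygen, while C8 carries one hydrogen and is bonded to a methylene group of the ring.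

Which bonds are new? C3-C6 forms between the fluorine-bearing carbon and the alkene carbon bonded to oxygen. C7-C8 forms between the central ketene carbon and the other alkene carbon.

What happens to the two double bonds? No bond breaks as drawn. C3-C7 drops to a single bond, and C8-C6 drops to a single bond.

What is the product, `O=[C:7]1[C@H:8]2CCCO[C@H:6]2[C@H:3]1F`? It is a four-membered ring fused to a six-membered ring. The new ring consists of C7, C3, C6 and C8, with C7 as its carbonyl carbon, and the two rings share C8-C6. The drawing gives C3, C6 and C8 each a defined configuration.

The comparison is of electronic energies in the gas phase; a reaction energy is the difference between the separate, relaxed molecules of the two sides; only the level of the energy changes: the geometries are those of B3LYP-D3(BJ)/def2-SVP. This step's reaction energy is -35.2 kcal/mol at M06-2X/def2-TZVP and -37.6 kcal/mol at ωB97M-V/def2-TZVP: the reaction energy shifts by -2.4 kcal/mol. In this class, with 85 steps counted, shifts run from -3.6 kcal/mol to -2.5 kcal/mol in eight cases of ten, with a median of -2.9 kcal/mol; this step is among those counted and lies over that span. On a further step of the class, its reaction energy at M06-2X/def2-TZVP less 2.9 kcal/mol stands for the one at ωB97M-V/def2-TZVP, give or take 0.7 kcal/mol (how far the span above reaches from its median); that margin is on the change of level alone. Applied to this step, the rule turns -35.2 kcal/mol into -38.1 kcal/mol (less 2.9 kcal/mol); at ωB97M-V/def2-TZVP the calculation gives -37.6 kcal/mol, a gap of 0.5 kcal/mol, inside the margin; since the margin is the span's longer side, a step beyond the end nearer the median can still lie inside it.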